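`CC[S@@:2]([CH2:6][CH3:7])=[N:9]C(=O)c1ccncc1`

A: Start at sulfur. S2 carries two ethyl groups and a double bond to N9, and N9 bears an acyl group whose carbonyl carbon is joined to a pyridine ring. The ethyl group that reacts runs from S2 to C6 to C7, and H7 stands on C7.

B: What does the step do to them?

A: Drawn out, the step is `CC[S@@:2]([CH2:6][CH3:7])=[N:9]C(=O)c1ccncc1>>[CH2:7]=[CH2:6].CC[S:2][NH:9]C(=O)c1ccncc1`.

A: The step drawn here, read from left to right, is a syn elimination of a sulfilimine over five centres, the nitrogen taking the beta hydrogen, giving an alkene and a sulfenamide.

B: Which bonds change?

A: H7-N9 forms, H7-C7 breaks and C6-S2 breaks, while C7-C6 rises to a double bond. The sulfur-nitrogen bond is drawn double on the left and single on the right. The other ethyl group stays on sulfur, and the acyl group stays on nitrogen.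

B: What should the barrier look like from the structures alone?

A: The forecaster reasoned that the carbonyl would delocalize the nitrogen lone pair and make N9 a weaker base. It expected this to raise the barrier. It also reasoned that no substituent on C6 or C7 would activate the beta hydrogen. The forecaster expected a barrier in the typical range for a thermal cyclic elimination.

B: And the energy of the whole step?

A: The forecaster reasoned that one carbon-hydrogen and one carbon-sulfur sigma bond would be traded for a nitrogen-hydrogen sigma bond and a carbon-carbon pi bond. It argued that relief of charge separation at the sulfur-nitrogen bond would give a good driving force. It expected the step to be close to thermoneutral and slightly uphill.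

B: Then to the calculation. How is the count set up?

A: As a convention, what follows is electronic energy at ωB97M-V/def2-TZVP on geometries from B3LYP-D3(BJ)/def2-SVP in the gas phase, with each barrier counted from the reactant at its lowest located minimum, wherever nothing else is named.

B: And the climb?

A: The step costs a barrier of 37.3 kcal/mol in electronic energy above the reactant at its lowest located minimum at ωB97M-V/def2-TZVP//B3LYP-D3(BJ)/def2-SVP in the gas phase. The blind forecast of 27.0 kcal/mol for the barrier in electronic energy above the reactant at its lowest located minimum at ωB97M-V/def2-TZVP//B3LYP-D3(BJ)/def2-SVP in the gas phase lies 10.3 kcal/mol under the calculated value.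

B: From where else can the count start?

A: The path has a starting point of its own, and it yields a barrier of 35.2 kcal/mol in electronic energy above the minimum at the reactant end of the path at ωB97M-V/def2-TZVP//B3LYP-D3(BJ)/def2-SVP in the gas phase.

B: What happens on the same structures with other functionals?

A: One set of structures, the saddle point and the minima on both sides as optimised at B3LYP-D3(BJ)/def2-SVP, gives a barrier in electronic energy above the reactant at its lowest located minimum in the gas phase of 26.1 kcal/mol at B3LYP-D3(BJ)/def2-SVP, 33.9 kcal/mol at M06-2X/6-31G(d), 35.7 kcal/mol at M06-2X/def2-TZVP, 30.8 kcal/mol at ωB97X-D/def2-SVP and 37.3 kcal/mol at ωB97M-V/def2-TZVP.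

B: How far does each one sit from the level that made the geometries?

A: Taking them in turn, from B3LYP-D3(BJ)/def2-SVP to ωB97X-D/def2-SVP//B3LYP-D3(BJ)/def2-SVP the barrier, counted from the reactant at its lowest located minimum, rises by 4.7 kcal/mol; both barriers are in electronic energy in the gas phase. Next, from B3LYP-D3(BJ)/def2-SVP to M06-2X/6-31G(d)//B3LYP-D3(BJ)/def2-SVP the barrier, counted from the reactant at its lowest located minimum, rises by 7.8 kcal/mol; both barriers are in electronic energy in the gas phase. Likewise, from B3LYP-D3(BJ)/def2-SVP to M06-2X/def2-TZVP//B3LYP-D3(BJ)/def2-SVP the barrier, counted from the reactant at its lowest located minimum, rises by 9.6 kcal/mol; both barriers are in electronic energy in the gas phase.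

B: And with a continuum around the molecule?

A: The calculation covers two solvents, with two models each. For the first model, the barrier, counted from the reactant at its lowest located minimum, rises by 3.3 kcal/mol on the way from the gas phase into a conductor-like polarizable continuum model of acetonitrile, at B3LYP-D3(BJ)/def2-SVP, in electronic energy. With the second, the barrier, counted from the reactant at its lowest located minimum, rises by 3.3 kcal/mol on the way from the gas phase into the SMD (solvation model based on density) continuum model of acetonitrile, at B3LYP-D3(BJ)/def2-SVP, in electronic energy. Turning to the other solvent, the barrier, counted from the reactant at its lowest located minimum, rises by 1.9 kcal/mol on the way from the gas phase into a conductor-like polarizable continuum model of toluene, at B3LYP-D3(BJ)/def2-SVP, in electronic energy. Its second model adds that the barrier, counted from the reactant at its lowest located minimum, rises by 1.7 kcal/mol on the way from the gas phase into the SMD (solvation model based on density) continuum model of toluene, at B3LYP-D3(BJ)/def2-SVP, in electronic energy.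

B: Where does the step lead?

A: The path carries a reaction energy of 1.1 kcal/mol in electronic energy between the minima at the two ends of the path at ωB97M-V/def2-TZVP//B3LYP-D3(BJ)/def2-SVP in the gas phase. The geometry level gives a reaction energy of -4.1 kcal/mol in electronic energy between the minima at the two ends of the path at B3LYP-D3(BJ)/def2-SVP in the gas phase. The step shows a reaction energy of 6.9 kcal/mol in electronic energy between the separate, relaxed molecules of the two sides at ωB97M-V/def2-TZVP//B3LYP-D3(BJ)/def2-SVP in the gas phase. The blind forecast of 3.0 kcal/mol for the reaction energy in electronic energy between the separate, relaxed molecules of the two sides at ωB97M-V/def2-TZVP//B3LYP-D3(BJ)/def2-SVP in the gas phase lies 3.9 kcal/mol under the calculated value.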